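`C[C:8]1=[CH:4][C@@H:3](c2ccncc2)[O:7]1>>C[C:8](/[CH:4]=[CH:3]/c1ccncc1)=[O:7]`

`CC(C)O[C@H:3]1[CH:4]=[C:8](C)[O:7]1>>CC(C)O/[CH:3]=[CH:4]/[C:8](C)=[O:7]`

The two reactions drawn here belong to one class: read from left to right, each is a four-electron ring opening of a 2H-oxete.

In the 4-pyridyl member and the isopropoxy member alike, the reactant is built on a four-membered ring of three carbons and one oxygen, with one carbon-carbon double bond in the ring and a methyl group on the alkene carbon that bears the ring oxygen. By the labels, the ring consists of O7, C8, C4 and C3: C8 carries the methyl group, C4 carries one hydrogen, and C3 is the saturated ring carbon, bearing one hydrogen and the group that varies. The bond changes are the same in both reactions. O7-C3 breaks, and no new bond forms between separate atoms. O7-C8 rises to a double bond, C4-C3 rises to a double bond, and C8-C4 drops to a single bond. The one group that differs stands directly on C3, an end atom of the breaking bond. In the 4-pyridyl member it is a pyridine ring, joined to C3 through the carbon opposite the ring nitrogen. In the isopropoxy member it is an isopropyl group joined to C3 through an ether oxygen. Each product is an open-chain methyl ketone, with O7 as the carbonyl oxygen on C8 and a trans double bond between C4 and C3.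

Which barrier is the lower is said only for gaps over 1.0 kcal/mol; the geometries come from B3LYP-D3(BJ)/def2-SVP for both levels; electronic energy and the gas phase hold for every barrier here; the zero of both barriers is the reactant at its lowest located minimum.

The 4-pyridyl member comes to a barrier of 26.3 kcal/mol at M06-2X/def2-TZVP, the isopropoxy member to one of 14.8 kcal/mol; the gap is 11.5 kcal/mol, and the lower barrier is the isopropoxy member's.

At ωB97M-V/def2-TZVP, the 4-pyridyl member has a barrier of 23.8 kcal/mol and the isopropoxy member one of 12.6 kcal/mol: the isopropoxy member has the lower one, by 11.2 kcal/mol.

Set against M06-2X/def2-TZVP, ωB97M-V/def2-TZVP moves the 4-pyridyl member's barrier by -2.5 kcal/mol and the isopropoxy member's by -2.2 kcal/mol; the isopropoxy member's barrier less the 4-pyridyl member's makes a gap of -11.5 kcal/mol before the change and of -11.2 kcal/mol after, a move of 0.3 kcal/mol.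

Across 368 counted pairs of 264 reactions in this class, barriers move by 2.6 kcal/mol in the median, gaps by 0.2 kcal/mol, each taken without its sign; in eight of ten pairs the gap moves by 0.4 kcal/mol at most; among the 296 pairs with a called gap at M06-2X/def2-TZVP the order is the same at ωB97M-V/def2-TZVP for 288, the other way round for none and too close to call for 8; the count holds this pair too.

If a further pair of this class is in question, take the gap at M06-2X/def2-TZVP as the estimate of the gap at ωB97M-V/def2-TZVP, usually to within 0.4 kcal/mol; a barrier by itself moves by 2.6 kcal/mol in the median, at least twice as far as a gap (0.2 kcal/mol); none of these numbers says how accurate either level is.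

The gap of this pair moves by 0.3 kcal/mol, which lies within the 0.4 kcal/mol of eight in ten; the isopropoxy member has the lower barrier at M06-2X/def2-TZVP and at ωB97M-V/def2-TZVP alike: the order holds.

How often such an estimate holds was counted on some computed cases of the class; for further cases it may hold less often.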